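`CC(C)(C)OC(=O)[C@@:6]1(C)[CH2:5][C:8](=O)[O:2]1`

Take C5-C8 and C6-O2, the two bonds you have to look at in `CC(C)(C)OC(=O)[C@@:6]1(C)[CH2:5][C:8](=O)[O:2]1>>CC(C)(C)OC(=O)[C:6](C)=[CH2:5].O=[C:8]=[O:2]`. As drawn, from left to right, this step is a loss of carbon dioxide from a beta-lactone ([2+2] cycloreversion to an alkene). What do you have on the left? The reactant is `CC(C)(C)OC(=O)[C@@:6]1(C)[CH2:5][C:8](=O)[O:2]1`, a four-membered lactone ring that carries a tert-butyl ester group. How are the labelled atoms joined? C6 is bonded to O2 and to C5, C5 to C8, and C8 to O2. What sits on each of them? C6 carries a methyl group and the ester carbon, and it is drawn as a stereocentre; C5 has two hydrogens; C8 has a carbonyl oxygen; O2 has only its two ring bonds. And on the right? You have two molecules. One is `[CH2:5]=[C:6](C)C(=O)OC(C)(C)C`, the tert-butyl ester of methacrylic acid, and the other is `O=[C:8]=[O:2]`, carbon dioxide. Which bonds are gone? C5-C8 breaks, and C6-O2 breaks. What is new on the product side? C5-C6 rises to a double bond, and O2-C8 rises to a double bond. In the alkene, C5 is now a methylene end, and C6 has no stereo mark. In carbon dioxide, C8 is doubly bonded to both of its oxygens. Reaction energies are differences between the separate, relaxed molecules of the two sides; the energies are electronic, in the gas phase; both levels are run on one set of geometries, from B3LYP-D3(BJ)/def2-SVP. This step's reaction energy reads -10.7 kcal/mol at B3LYP-D3(BJ)/def2-SVP and -9.5 kcal/mol at ωB97M-V/def2-TZVP; the shift is +1.2 kcal/mol. For this class (172 counted steps), shifts run from +0.3 kcal/mol to +1.7 kcal/mol in eight cases of ten, with a median of +1.2 kcal/mol; among those counted, this step lies inside that span. As to a further step of the class, the class's rule gives its reaction energy at ωB97M-V/def2-TZVP as the one at B3LYP-D3(BJ)/def2-SVP plus 1.2 kcal/mol, usually to within 0.9 kcal/mol, as far as that span reaches from the median; what the margin covers is the shift's spread among the counted steps, not the error of either level. On this step -10.7 kcal/mol plus 1.2 kcal/mol gives -9.5 kcal/mol, which is the value computed at ωB97M-V/def2-TZVP to the tenth.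

How often such an estimate holds was counted on some computed cases of the class; for further cases it may hold less often.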